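`CC(N)[C:1](C[CH:2]=[O:8])([OH:9])[CH2:6]O`

The bonds to be made and broken, all among the named atoms C1, C2, C6, O8, O9 and H9, stand in `CC(N)[C:1](C[CH:2]=[O:8])([OH:9])[CH2:6]O>>CC(N)[C:1](C[CH:2]([OH:8])[CH2:6]O)=[O:9]`. A carbon-carbon bond forms, a hydrogen-oxygen bond forms, a carbon-carbon bond breaks, a hydrogen-oxygen bond breaks, a carbon-oxygen single bond becomes a double bond and a carbon-oxygen double bond becomes a single bond: this step and the other members of its class, steps that start from one molecule, taken from two public data sets and computed anew, share this pattern of bonds. The class takes in which changing bonds share an atom and leaves out all else in a structure; in size the members go up to 10 non-hydrogen atoms. The reactant `CC(N)[C:1]([OH:9])([CH2:6]O)C[CH:2]=[O:8]` is an open-chain aldehyde that also holds a tertiary alcohol centre. C1 is that centre: it bears O9, which carries H9, and three carbon substituents. One is the methylene C6, which has a hydroxyl group of its own; one is a carbon bearing an amino group and a methyl group; the third is an unlabelled methylene that links C1 to C2. C2 is the aldehyde carbon, double-bonded to O8 and bearing one hydrogen. No atom in the drawing has a formal charge. Two bonds form and two break, in two pairs that each share an atom. C6-C1 breaks and C2-C6 forms, which moves C6 with its hydroxyl group from C1 to C2. O9-H9 breaks and O8-H9 forms, which moves H9 from O9 to O8. C1-O9 rises to a double bond and C2-O8 drops to a single bond. At the saddle point the reacting atoms C1, C6, C2, O8, H9 and O9 form a ring of six atoms. In the product `CC(N)[C:1](=[O:9])C[CH:2]([OH:8])[CH2:6]O`, C1 is a ketone carbon with O9 as its carbonyl oxygen, and C2 is a secondary alcohol carbon that bears O8 with the former H9, one hydrogen, C6 and the linking methylene. Barriers from the minimum at the reactant end of the path, in electronic energy, in the gas phase, on geometries optimised at B3LYP-D3(BJ)/def2-SVP. -0.8 kcal/mol: by so much this step's barrier moves from B3LYP/def2-SVP, 60.4 kcal/mol, to B3LYP-D3(BJ)/def2-SVP, 59.6 kcal/mol. That move has a median of -0.9 kcal/mol in its class (178 steps computed alike) and runs from -1.9 kcal/mol to 0.0 kcal/mol in eight of ten: this step lies inside that span. The class's median move, -0.9 kcal/mol, is smaller than the allowance, so it is the allowance that counts; for a next step computed alike expect the barrier at B3LYP-D3(BJ)/def2-SVP within 1.0 kcal/mol of its barrier at B3LYP/def2-SVP plus the class's median: of the steps counted, eight of ten or more bear that out. This step's own barriers, 60.4 kcal/mol at B3LYP/def2-SVP and 59.6 kcal/mol at B3LYP-D3(BJ)/def2-SVP, differ by 0.8 kcal/mol; with the median added the sum reads 59.5 kcal/mol and misses by 0.1 kcal/mol: within the allowance. This step is one of the 178 steps counted.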